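The forecaster could see the structures, the bonds that change, the level and the medium, and it knew what it was asked. It could see no number of the calculation: no energy, no length, no bond order. The step in front of it was this one: `C/[CH:6]=[CH:4]/[CH:5]=[CH:2]/COC/[CH:8]=[CH:1]/C>>C[C@@H:6]1[CH:4]=[CH:5][C@@H:2]2COC[C@@H:8]2[C@H:1]1C`.

As drawn, from left to right, this step is an intramolecular Diels-Alder reaction.

Read from the left, the chain opens with a methyl group on C6. C6 is double-bonded to C4, C4 is joined to C5, and C5 is double-bonded to C2. These four carbons are the diene. From C2 a tether runs through a methylene, the ether oxygen and a second methylene to C8. C8 is double-bonded to C1, which bears the second methyl group, and these two carbons are the dienophile. Two bonds form, C6-C1 and C2-C8. C4-C5 rises to a double bond, and C6-C4, C5-C2 and C1-C8 each drop to a single bond. The product is drawn as a six-membered carbon ring fused to a five-membered ring that holds the ether oxygen.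

The height of the barrier is the opening question. The forecaster reasoned that neither partner was strongly activated, with a simple alkyl-substituted alkene as the dienophile. It thought that the link between the partners would reduce the entropic cost compared with a bimolecular case.

How long would the two new bonds be at the saddle point? The forecaster expected C2-C8 to be the shorter of the two. It reasoned that the tether would keep C2 and C8 close and that each of these carbons carried only one substituent besides the ring being formed. It argued that the methyl groups on C6 and C1 should leave C6-C1 longer, and that the greater freedom of that end of the chain should do the same.

Where would the saddle point lie between reactant and product? The forecaster pictured a central transition state. Both new bonds would be partly formed at that point, roughly midway along the path.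

The calculation can now speak to the height. The level is ωB97M-V/def2-TZVP//B3LYP-D3(BJ)/def2-SVP in the gas phase, the energies are given in free energy (harmonic, 1 atm) and a barrier is counted from the reactant at its lowest located minimum, unless something else is named. For this step the calculation gives a barrier that comes to 33.2 kcal/mol in free energy (harmonic, 1 atm) above the reactant at its lowest located minimum at ωB97M-V/def2-TZVP//B3LYP-D3(BJ)/def2-SVP in the gas phase. The blind forecast of 27.0 kcal/mol for the barrier in free energy (harmonic, 1 atm) above the reactant at its lowest located minimum at ωB97M-V/def2-TZVP//B3LYP-D3(BJ)/def2-SVP in the gas phase proved 6.2 kcal/mol too low. The step as a whole comes with a reaction energy that comes to -28.9 kcal/mol in free energy (harmonic, 1 atm) between the reactant and the product, each at its lowest located minimum at ωB97M-V/def2-TZVP//B3LYP-D3(BJ)/def2-SVP in the gas phase.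

Next come the distances. The optimised saddle point has a C2-C8 distance of 2.18 Å at the transition state. The forecast of 2.15 Å for C2-C8 proved 0.03 Å too short, which counts as a hit. Across the methyl-bearing end lies a C6-C1 distance of 2.33 Å. The forecast of 2.45 Å for C6-C1 proved 0.12 Å too long, which counts as a hit. Side by side, C6-C1 at the transition state, 2.33 Å, is longer than C2-C8, 2.18 Å. The ring fusion at the saddle point is cis. The finished ring system closes the path with a C6-C1 distance of 1.54 Å at the product end of the path and a C2-C8 distance of 1.55 Å.

The same saddle point can be read through its bonds. By bond order is meant the Wiberg bond order in the IAO basis, by charge the IAO charge, at B3LYP-D3(BJ)/def2-SVP. For the two new bonds, the bond order of C6-C1 at the transition state, 0.34, and that of C2-C8, 0.37, are about the same. The chain of the diene shows a C4-C5 bond order of 1.40 at the transition state, a C6-C4 bond order of 1.48 and a C5-C2 bond order of 1.45. The isolated double bond shows a C1-C8 bond order of 1.48.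

Charges on the reacting carbons are the next thing to read, each beside its value in the reactant. C6 carries -0.11 e on C6 at the reactant end of the path and -0.10 e on C6 at the transition state. For C2 the calculation has -0.14 e on C2 at the reactant end of the path and -0.14 e on C2 at the transition state. C1 carries -0.12 e on C1 at the reactant end of the path and -0.13 e on C1 at the transition state. For C8 the pair is -0.16 e on C8 at the reactant end of the path and -0.14 e on C8 at the transition state.

How far have the new bonds come at this point? C6-C1 has covered 35% of the way to its product bond order. C2-C8 has covered 38% of the way to its product bond order. The two forming bonds have made 36% of their change in bond order on average, and the saddle point shows a synchronicity of 0.96 at the transition state. The path has a single stage. As for where the saddle point lies, the blind forecast that the transition state would be central does not hold: this is an early transition state.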